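The ring in which the bonds change is made of six reacting atoms, and the reaction as drawn shows them: `C/[CH:9]=[CH:7]/[CH:8]=[CH:3]/Cl.C1COC([CH:6]=[O:2])O1>>C[C@@H:9]1[CH:7]=[CH:8][C@H:3](Cl)[C@H:6](C2OCCO2)[O:2]1`. C9, C7, C8 and C3 are the chain, with the methyl group on C9 and the chlorine on C3. C6 and O2 are the aldehyde, and the five-membered ring with its two oxygens stands on C6. The transition state is endo.

C3-C6 forms and C9-O2 forms. C6-O2 drops to a single bond, C3-C8 and C7-C9 drop to single bonds, and C8-C7 rises to a double bond.

The step drawn here, read from left to right, is a hetero-Diels-Alder reaction of a diene with a heterodienophile.

How high is the barrier of this step? In which kind of energy is it quoted, and from which starting point?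

The convention comes in here: energies are given in electronic energy at ωB97M-V/def2-TZVP//B3LYP-D3(BJ)/def2-SVP in the gas phase and a barrier is counted from the separated molecules, unless something else is named. On that footing, the calculation puts the step at a barrier that comes to 16.9 kcal/mol above the separated molecules, in electronic energy at ωB97M-V/def2-TZVP//B3LYP-D3(BJ)/def2-SVP in the gas phase.

What does each further kind of energy make of this saddle point? The next stop on the way is a barrier that comes to 19.0 kcal/mol above the separated molecules, in electronic energy with zero-point energy at ωB97M-V/def2-TZVP//B3LYP-D3(BJ)/def2-SVP in the gas phase. Enthalpy brings a barrier that comes to 18.0 kcal/mol above the separated molecules, in enthalpy at ωB97M-V/def2-TZVP//B3LYP-D3(BJ)/def2-SVP in the gas phase.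

The free energy of activation is the free energy of the transition state minus that of the starting molecules, and it is the quantity that enters the rate constant.

For this step, the computed value is a barrier that comes to 33.1 kcal/mol above the separated molecules, in free energy (harmonic, 1 atm) at ωB97M-V/def2-TZVP//B3LYP-D3(BJ)/def2-SVP in the gas phase. What does the treatment of the low modes do? It brings a barrier that comes to 33.4 kcal/mol above the separated molecules, in free energy (low modes after Grimme, 1 atm) at ωB97M-V/def2-TZVP//B3LYP-D3(BJ)/def2-SVP in the gas phase.

And the standard state? The harmonic treatment gives a barrier that comes to 31.2 kcal/mol above the separated molecules, in free energy (harmonic, 1 M) at ωB97M-V/def2-TZVP//B3LYP-D3(BJ)/def2-SVP in the gas phase. With the low modes treated as well, the step shows a barrier that comes to 31.5 kcal/mol above the separated molecules, in free energy (low modes after Grimme, 1 M) at ωB97M-V/def2-TZVP//B3LYP-D3(BJ)/def2-SVP in the gas phase.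

From where else can the count begin? The step also has a barrier that comes to 19.8 kcal/mol above the complex of the two partners, in electronic energy at ωB97M-V/def2-TZVP//B3LYP-D3(BJ)/def2-SVP in the gas phase. The same starting point in free energy brings a barrier that comes to 24.2 kcal/mol above the complex of the two partners, in free energy (harmonic, 1 M) at ωB97M-V/def2-TZVP//B3LYP-D3(BJ)/def2-SVP in the gas phase.

How far apart do the two zeros lie? Counted from the complex of the two partners the barrier in electronic energy at B3LYP-D3(BJ)/def2-SVP in the gas phase is 5.5 kcal/mol higher than counted from the separated molecules. The depth of the complex is no sharp number here: in a double-zeta basis close partners borrow each other's basis functions, and that lowers both the complex and the transition state by a few kcal/mol against the separated molecules.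

Where does the step lead? It ends in the closed ring of `C[C@@H]1C=C[C@H](Cl)[C@H](C2OCCO2)O1`.

The path has a reaction energy of -22.9 kcal/mol between the minima at the two ends of the path, in electronic energy at ωB97M-V/def2-TZVP//B3LYP-D3(BJ)/def2-SVP in the gas phase.

The step shows a reaction energy of -19.9 kcal/mol between the minima at the two ends of the path, in electronic energy at B3LYP-D3(BJ)/def2-SVP in the gas phase.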